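The cyanomethyl member: `[N-:8]=[N+:6]=[O:9].N#CCOC(=O)[CH:2]=[CH2:4]>>N#CCOC(=O)[C@@H:2]1[N:8]=[N:6][O:9][CH2:4]1`. The isopropyl member: `[N-:8]=[N+:6]=[O:9].CC(C)OC(=O)[CH:2]=[CH2:4]>>CC(C)OC(=O)[C@H:2]1[N:8]=[N:6][O:9][CH2:4]1`. The two reactions shown share their class: either one, taken from left to right as drawn, is a 1,3-dipolar cycloaddition of nitrous oxide to an alkene.

Common to the two reactions are the nitrous oxide on the left-hand side, with its chain N8, N6, O9, and the terminal double bond C4-C2 of the second molecule there, whose C2 carries an ester group. On the right-hand side of each stands one molecule with a ring of five atoms: C2, N8, N6, O9 and C4. In the cyanomethyl member and the isopropyl member alike, the right-hand side has two bonds that the left-hand side lacks: O9-C4 forms, joining the oxygen end of the nitrous oxide to the methylene end of the alkene, and N8-C2 forms, joining its terminal nitrogen to the carbon that bears the ester group. No bond is lost outright. C4-C2 drops to a single bond, and O9-N6 drops to a single bond. The formal charges on N8 and N6 are gone on the right-hand side. The one group that is changed stands on the single-bonded oxygen of the ester: a cyanomethyl group in the cyanomethyl member, an isopropyl group in the isopropyl member. On each side that oxygen is joined to the carbonyl carbon, and that carbon to C2. The group sits on none of the atoms whose bonds change and next to none of them, three bonds from C2.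

The four reaction energies are computed at B3LYP-D3(BJ)/def2-SVP for the gas phase; the four numbers rest on the structures optimised at B3LYP-D3(BJ)/def2-SVP, on which the harmonic frequencies are computed at the same level; one definition serves both members: right-hand side less left-hand side, taken between the separate, relaxed molecules of the two sides; reaction energies are ranked with their signs, the more negative being the lower, and not ranked at 1.0 kcal/mol or less apart; in the free energies the temperature is 298.15 K and each molecule is an ideal gas at 1 atm; both reactions join two molecules into one; the entropy lost with the free motion of two molecules enters only the free energy, with a plus sign. In electronic energy, -2.1 kcal/mol is computed as the reaction energy of the cyanomethyl member, -3.8 kcal/mol as that of the isopropyl member; the difference comes to 1.7 kcal/mol, and the lower value belongs to the isopropyl member. In free energy the reaction energy of the cyanomethyl member is 11.8 kcal/mol and that of the isopropyl member 10.0 kcal/mol: a difference of 1.8 kcal/mol, and the isopropyl member lies lower. The difference, the isopropyl member's reaction energy less the cyanomethyl member's, is itself a reaction energy: that of a formal exchange, the isopropyl member's reaction run forwards and the cyanomethyl member's run backwards. As the kind of energy changes, the cyanomethyl member's reaction energy shifts by +13.9 kcal/mol, the isopropyl member's by +13.8 kcal/mol; that takes the difference from -1.7 kcal/mol to -1.8 kcal/mol: a change of 0.1 kcal/mol. Within the class (104 counted pairs from 119 reactions), this change of the kind of energy shifts a reaction energy by 14.4 kcal/mol and the difference within a pair by 0.5 kcal/mol, median sizes; in eight pairs out of ten the difference changes by at most 1.0 kcal/mol; a lower member can be named in electronic energy in 76 pairs: in free energy the same member is lower in 69, the other in none, and the call is too close in 7; this pair was itself counted. In the case of one more pair from this class, carry the difference in electronic energy over unchanged; eight times out of ten the difference in free energy lies within 1.0 kcal/mol of that; of the 76 ranked pairs the ranking survives in 69; single reaction energies are shifted at least twice as much, 14.4 kcal/mol against 0.5 kcal/mol in the median; the accuracy of the harmonic treatment is not what these counts test. In this pair the difference changes by 0.1 kcal/mol, within the rule's 1.0 kcal/mol; in electronic energy as in free energy, the lower reaction energy belongs to the isopropyl member.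

How often such an estimate holds was counted on some computed cases of the class; for further cases it may hold less often.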